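`FC(F)(F)O/[CH:3]=[CH:5]/[CH:9]=[CH:6]\[CH:8]=[CH:7]/[CH:2]=[CH2:1]`

A trifluoromethoxy group sits on C3, one terminus of the tetraene chain in `FC(F)(F)O/[CH:3]=[CH:5]/[CH:9]=[CH:6]\[CH:8]=[CH:7]/[CH:2]=[CH2:1]>>FC(F)(F)O[C@@H:3]1[CH2:1]\[CH:2]=[CH:7]/[CH:8]=[CH:6]\[CH:9]=[CH:5]/1`; the other terminus, C1, is an unsubstituted methylene, and the neighbouring carbons C5 and C2 bear hydrogen alone. C1-C3 forms, and no bond breaks. The product `FC(F)(F)O[C@H:3]1\[CH:5]=[CH:9]/[CH:6]=[CH:8]\[CH:7]=[CH:2]/[CH2:1]1` is an eight-membered ring. In the drawing, C1-C2, C7-C8, C6-C9 and C5-C3 each drop to a single bond, while C2-C7, C8-C6 and C9-C5 each rise to a double bond. How long is the new bond at the saddle point, and how far has it come there? Do the bonds along the chain shift by equal amounts? Does charge move between the two termini as they meet? How high is the climb, and where does the step end?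

The step drawn here, read from left to right, is an 8 pi electrocyclic ring closure of an octatetraene. The barrier is counted from the lowest conformer of the tetraene; the reactant end of the computed path is a coiled form of the chain that lies above that conformer, so a height counted from that end is smaller and is not the barrier of the reaction.

The optimised saddle point has a C1-C3 distance of 2.30 Å at the transition state, and the closed ring has a C1-C3 distance of 1.53 Å at the product end of the path. The bond orders are of Wiberg's kind, in the IAO basis and the charges are IAO charges, at B3LYP-D3(BJ)/def2-SVP. The new bond appears as C1-C3 with a bond order of 0.31 at the transition state, and C1-C3 has covered 27% of the way to its product bond order. The transition state is early. Along the chain, the three bonds that become double stand as C2-C7 with a bond order of 1.35 at the transition state, C8-C6 with a bond order of 1.36 and C9-C5 with a bond order of 1.36. At the two ends of the chain, the bonds that become single appear as C1-C2 with a bond order of 1.53 and C5-C3 with a bond order of 1.46. In the interior, the corresponding pair appears as C7-C8 with a bond order of 1.48 and C6-C9 with a bond order of 1.47. The methylene terminus has C1 with a charge of -0.26 e at the reactant end of the path and C1 with a charge of -0.26 e at the transition state. The terminus bearing oxygen has C3 with a charge of 0.08 e at the reactant end of the path and C3 with a charge of 0.07 e at the transition state.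

For the height of the step, the level is ωB97M-V/def2-TZVP//B3LYP-D3(BJ)/def2-SVP in the gas phase, the energies are given in electronic energy and a barrier is counted from the reactant at its lowest located minimum, unless something else is named. The calculation finds an 18.0 kcal/mol barrier at ωB97M-V/def2-TZVP//B3LYP-D3(BJ)/def2-SVP in the gas phase, in electronic energy, above the reactant at its lowest located minimum. The step then ends, in the computed profile, with a reaction energy of -15.6 kcal/mol at ωB97M-V/def2-TZVP//B3LYP-D3(BJ)/def2-SVP in the gas phase, in electronic energy, between the reactant and the product, each at its lowest located minimum.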